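`O=[N+]([O-])c1ccc([N:1]=[N+:4]=[N-:9])cc1.C[C:8]#[CH:2]>>C[c:8]1[n:1](-c2ccc([N+](=O)[O-])cc2)[n:4][n:9][cH:2]1`

`COc1ccc([N:1]=[N+:4]=[N-:9])cc1.C[C:8]#[CH:2]>>COc1ccc(-[n:1]2[n:4][n:9][cH:2][c:8]2C)cc1`

One class holds both reactions shown: taken from left to right as drawn, either one is a 1,3-dipolar cycloaddition of an azide to an alkyne.

Both reactions share one partner on the left-hand side, an alkyne with a methyl group on C8 and a hydrogen on C2, and both share the azide chain N1, N4, N9. In the 4-nitrophenyl member and the 4-methoxyphenyl member alike, the left-hand side holds two separate molecules, an aryl azide and the alkyne, and the right-hand side holds one molecule, built on a five-membered triazole ring of N1, N4, N9, C2 and C8. Two bonds are new on the right-hand side: N1-C8 forms and N9-C2 forms, joining both ends of the azide chain to the alkyne carbons. The triple bond between C8 and C2 is gone, as are the double bonds of the azide chain; C8-C2, N1-N4 and N4-N9 stand as bonds of the ring. The formal charges on N4 and N9 are absent from the right-hand side. The one group changed from one member to the other is the aryl group, and on both sides it sits directly on N1, an atom whose bonds change. Its phenyl ring carries a nitro group in the 4-nitrophenyl member and a methoxy group in the 4-methoxyphenyl member, each on the ring carbon opposite the one bonded to N1, further off from the atoms whose bonds change.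

Both reaction energies are defined alike: the difference between the separate, relaxed molecules of the two sides, with the left-hand side subtracted; lower means further towards the negative; at 1.0 kcal/mol or less apart, two reaction energies are too close to call; the structures of reactants and products were optimised once, in the gas phase, and both media use them; what is compared throughout is the electronic reaction energy at B3LYP-D3(BJ)/def2-SVP.

For the reaction energy in the gas phase the calculation returns -68.4 kcal/mol for the 4-nitrophenyl member and -70.2 kcal/mol for the 4-methoxyphenyl member; the two differ by 1.8 kcal/mol, with the 4-methoxyphenyl member the lower.

The reaction energies in a conductor-like polarizable continuum model of toluene are -69.0 kcal/mol (the 4-nitrophenyl member) and -71.3 kcal/mol (the 4-methoxyphenyl member): a difference of 2.3 kcal/mol, and the 4-methoxyphenyl member lies lower.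

The 4-methoxyphenyl member's reaction energy less the 4-nitrophenyl member's equals the energy of an exchange on paper, in which the 4-methoxyphenyl member's reaction runs forwards and the 4-nitrophenyl member's backwards.

From the gas phase to the conductor-like model of toluene, -0.6 kcal/mol is the shift of the 4-nitrophenyl member's reaction energy and -1.1 kcal/mol that of the 4-methoxyphenyl member's; that takes the difference from -1.8 kcal/mol to -2.3 kcal/mol: a change of 0.5 kcal/mol.

In this class, where 420 pairs of 327 reactions are counted, signs aside, the median is 0.6 kcal/mol for a reaction energy's shift and 0.2 kcal/mol for a difference's change, and 0.6 kcal/mol bounds the change in eight pairs out of ten; ranking is possible in the gas phase for 264 pairs: in the conductor-like model of toluene the ranking comes out the same in 237, opposite in none, too close to call in 27; this pair was itself counted.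

If the pair is a new one of this class, carry the difference in the gas phase over unchanged; eight times out of ten the difference in the conductor-like model of toluene lies within 0.6 kcal/mol of that; in 237 of the 264 ranked pairs the lower member stays the same; for a single reaction energy the median shift is 0.6 kcal/mol, two times the difference's 0.2 kcal/mol or more; what is measured is the change of medium, not the error of the continuum model.

Held against that rule, this pair's difference changes by 0.5 kcal/mol, within the rule's 0.6 kcal/mol; the ranking is the same both times: the 4-methoxyphenyl member lies lower in the gas phase and in the conductor-like model of toluene.

How often such an estimate holds was counted on some computed cases of the class; for further cases it may hold less often.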